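`[Pd+:4](<-[P:2](C(C)C)(C(C)C)C(C)C)(<-[OH:6][B-:1](O)([c:3]1ccc(cc1)F)O)[c:5]1nc(c(N)nc1Oc1ncc2c(c1)cccc2)C(N=C(N)N)=O`

Two aryl groups meet here: the fluorophenyl ring sits on boron through C3, and the pyrazine ring sits on palladium through C5. We put the step on the board: `[Pd+:4](<-[P:2](C(C)C)(C(C)C)C(C)C)(<-[OH:6][B-:1](O)([c:3]1ccc(cc1)F)O)[c:5]1nc(c(N)nc1Oc1ncc2c(c1)cccc2)C(N=C(N)N)=O>>[Pd:4](<-[OH:6][B:1](O)O)([c:5]1c(nc(N)c(C(N=C(N)N)=O)n1)Oc1cc2c(cn1)cccc2)(<-[P:2](C(C)C)(C(C)C)C(C)C)[c:3]1ccc(F)cc1`. The change drawn is a transmetalation from a bound boronate. Boron holds C3, the hydroxyl O6 and two further hydroxyl groups, and O6 gives its electrons to Pd4. Geometries and energies come from a neural network potential, OrbMol v2. Pd4 carries triisopropylphosphine through P2. The pyrazine ring also carries an amino group, an acylguanidine and, through oxygen, an isoquinoline. At the start C3 is bound to B1 and already reaches the fourth site on Pd4. Pd4-C3 forms and C3-B1 breaks.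

The forecaster saw a zwitterion, a cationic palladium held through the bridging hydroxyl O6 to a tetrahedral borate, with the ring of Pd4, O6, B1 and C3 already preorganized. The forecaster reasoned that the electron-rich C3-B1 bond met a strongly electrophilic metal, sharpened further by the electron-poor heteroaryl ring, while the para fluorine took only a little from the nucleophilicity of C3. The barrier looked modest to the forecaster, with some added cost from the bulky phosphine, the aryloxy group and the strongly donating P2 standing opposite the incoming carbon. The forecaster saw the step removing the charge separation, with boron turning neutral and trigonal, palladium gaining a strong covalent aryl bond, and boric acid staying only weakly attached through O6. That pointed to a clearly downhill step in electronic energy, tempered by the two aryl groups lying side by side on the metal and by the weak oxygen contact. Given that drive, the forecaster placed the saddle point fairly early, though with the ipso carbon bridging both atoms, the forming bond not far above its final length and the breaking bond only moderately stretched.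

Now we read the calculation. The potential aims to copy ωB97M-V in def2-TZVPD. In the final form boron holds three hydroxyl groups, O6 still gives its electrons to Pd4, and both aryl groups sit on palladium. We follow C3 first, from boron to palladium. Pd4-C3 goes from 2.32 Å through 2.15 Å at the top of the barrier to 2.04 Å. On the forming bond at the saddle point the forecaster offered 2.25 Å, which is 0.10 Å too long. In the starting form C3-B1 is 1.66 Å, at the top of the barrier 2.03 Å. The guess of 1.85 Å for the breaking bond at the transition state came out 0.18 Å too short. The boron side comes next. The angle Pd4-C3-B1 is 85° in the starting form and 75° at the top of the barrier, and at the top of the barrier B1-O6 measures 1.46 Å; it is 1.55 Å in the starting form and 1.40 Å in the final form. The remaining bonds on the metal come after that. At the top of the barrier Pd4-P2 measures 2.31 Å; it is 2.26 Å in the starting form and 2.38 Å in the final form. Pd4-C5 is 1.96 Å in the starting form, 1.97 Å at the top of the barrier and 1.96 Å in the final form. Around Pd4, C3 faces P2 and O6 faces C5 at the top of the barrier, and the angle P2-Pd4-C3 goes from 176° at the top of the barrier to 175° in the final form. Values are gas-phase electronic energy, counted from the starting form, unless noted. We read off a climb of 13.5 kcal/mol in electronic energy to the saddle point and a barrier of 12.9 kcal/mol in free energy at 298 K, Grimme's treatment of low modes. The barrier comes from a single starting conformer. The guess for the barrier in electronic energy, 10.0 kcal/mol, ended up 3.5 kcal/mol too low. The end lies 1.9 kcal/mol above the start in electronic energy, and in free energy at 298 K, the end minus the start is 1.0 kcal/mol. We also note a return barrier of 11.6 kcal/mol in electronic energy. The guess of -18.0 kcal/mol for the end minus the start in electronic energy came out 19.9 kcal/mol too low. Only this step of the cycle was computed.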